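Let us begin with what both reactions share. The partner is the same in each, `[CH:3]#[C:7]Cc1ncco1`, with its triple bond between the terminal carbon C3 and the inner carbon C7, and a methylene link to the oxazole ring. Each reaction brings a diazo compound to that triple bond. We write the dimethylcarbamoyl case on the board, `CN(C)C(=O)[CH:2]=[N+:4]=[N-:1].c1coc(C[C:7]#[CH:3])n1>>CN(C)C(=O)[C@@H:2]1[N:4]=[N:1][C:7](Cc2ncco2)=[CH:3]1`, and beside it the phenyl case, `c1ccc([CH:2]=[N+:4]=[N-:1])cc1.c1coc(C[C:7]#[CH:3])n1>>c1ccc([C@H:2]2[N:4]=[N:1][C:7](Cc3ncco3)=[CH:3]2)cc1`. In both, two bonds form, C2-C3 and N1-C7, and a ring of five atoms closes: C2, N4, N1, C7 and C3. C2-N4 drops to a single bond.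

What differs is one group, the group on C2. The two diazo compounds are `[N-:1]=[N+:4]=[CH:2]c1ccccc1`, with a phenyl ring there, and `CN(C)C(=O)[CH:2]=[N+:4]=[N-:1]`, with a dimethylcarbamoyl group there. C2 gains a bond in this step: the change stands directly on a reacting atom.

A few questions go on the board. How high is the barrier in each member? How long are the two forming bonds at each transition state? And where does each step end?

Before we put down an energy, a word on what it means: what follows is electronic energy at ωB97M-V/def2-TZVP on geometries from B3LYP-D3(BJ)/def2-SVP in the gas phase, with each barrier counted from the separated molecules, wherever nothing else is named. For the barrier, from the phenyl member to the dimethylcarbamoyl member the barrier in electronic energy above the separated molecules at ωB97M-V/def2-TZVP//B3LYP-D3(BJ)/def2-SVP in the gas phase goes up by 3.0 kcal/mol, from 15.5 kcal/mol to 18.5 kcal/mol.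

Now we turn to the saddle points themselves, where the reacting atoms form a ring of five atoms in each member. Bond orders are Wiberg bond orders in the IAO basis, at B3LYP-D3(BJ)/def2-SVP. The transition state is early in both members. In the dimethylcarbamoyl member the carbonyl group on C2 stands s-trans, its oxygen on the side of its bond to C2 away from the double bond C2-N4. The group we changed is attached to C2, and C2-C3 is the bond that forms at that atom. We ask about it next, and then about N1-C7, at the other end of the forming ring. The phenyl member shows C2-C3 at 2.23 Å and N1-C7 at 2.31 Å at the transition state of the phenyl member. The dimethylcarbamoyl member shows C2-C3 at 2.20 Å and N1-C7 at 2.29 Å at the transition state of the dimethylcarbamoyl member. Side by side, the two members are about the same in the N1-C7 distance, the mean share of their change in bond order that the two forming bonds have made and the synchronicity, all at the transition state.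

Where each step ends is the remaining question. Both products hold the same ring, with C2 now a saturated carbon carrying its group, N4 and N1 joined by a double bond, and C7 and C3 joined by a double bond. The reaction energy in electronic energy between the separate, relaxed molecules of the two sides at ωB97M-V/def2-TZVP//B3LYP-D3(BJ)/def2-SVP in the gas phase for the phenyl member, -54.9 kcal/mol, is lower than that for the dimethylcarbamoyl member, -52.7 kcal/mol. We close by writing the two barriers once again: the barrier in electronic energy above the separated molecules at B3LYP-D3(BJ)/def2-SVP in the gas phase for the phenyl member, 12.3 kcal/mol, and that for the dimethylcarbamoyl member, 12.3 kcal/mol, are about the same.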